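The forecaster saw the structures, the list of bonds that change, the level and the medium; it saw no energy, no length and no bond order. The reactant `CC(C)(C)[C@H:9]1[CH:4]=[CH:1][CH2:6][O:8][C:3]1=O` is a six-membered lactone ring. C9 carries the tert-butyl group and is bonded to the carbonyl carbon C3 on one side and to C4 on the other. C4 is joined to C1 by the ring's double bond. C1 is bonded to the methylene carbon C6, and C6 to the ring oxygen O8, which closes the ring at C3. The products are the diene `[CH2:6]=[CH:1]/[CH:4]=[CH:9]\C(C)(C)C` and carbon dioxide, `O=[C:3]=[O:8]`. Two bonds of the ring break, C9-C3 and C6-O8. C9-C4 rises to a double bond, C1-C6 rises to a double bond, O8-C3 rises to a double bond, and C4-C1 drops to a single bond.

The forecaster pictured a single cyclic reorganisation of these six atoms. It reasoned that the ring would give up both bonds before the diene and the carbon dioxide could pay back their stabilisation, so that the climb should be costly. The forecaster thought that conjugation and the tert-butyl group would ease this cost only slightly. For the lengths, the forecaster argued that the carbon-oxygen bond is the weaker and more polar of the two, and that its stretching would be supported by the neighbouring double bond. It expected the carbon-carbon bond to be the stronger one and to resist rearrangement for longer. The forecaster judged the cost of the two broken bonds to be almost balanced by the new bonds of the products, so that the two sides should lie close in energy. The forecaster concluded that the saddle point should therefore stand near the middle of the path.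

The geometry comes first. The carbon-carbon bond starts with a C9-C3 distance of 1.52 Å at the reactant end of the path, and the optimised saddle point has a C9-C3 distance of 1.78 Å at the transition state. The forecast of 2.25 Å for C9-C3 was 0.47 Å too long. The carbon-oxygen bond starts with a C6-O8 distance of 1.43 Å at the reactant end of the path, and the same saddle point shows a C6-O8 distance of 2.21 Å at the transition state. For this second length, the forecast of 2.05 Å for C6-O8 was 0.16 Å too short. The saddle point carries a single imaginary frequency of 536i cm-1.

How far has each bond come in its bond order? For that question, the bond orders are of Wiberg's kind, in the IAO basis and the charges are IAO charges, at B3LYP-D3(BJ)/def2-SVP. By this count, C9-C3 has covered 36% of the way to its product bond order at the transition state, while C6-O8 has covered 71% of the way to its product bond order. The bonds that only change their order can be read in the same way: the computed structure has a bond order of 1.28 for C9-C4, a bond order of 1.50 for C1-C6 and a bond order of 1.53 for O8-C3. The former double bond of the ring stands at a bond order of 1.42 for C4-C1. In the calculation, on average the two breaking bonds stand at 54% of their change in bond order. On the place of the saddle point along the path, the blind forecast that the transition state would be central holds: the saddle point is central.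

The energies remain. Their convention is said once: what follows is electronic energy with zero-point energy at ωB97M-V/def2-TZVP on geometries from B3LYP-D3(BJ)/def2-SVP in the gas phase wherever nothing else is named, with each barrier counted from the reactant at its lowest located minimum. Between the lactone and its two fragments the calculation finds a 0.3 kcal/mol reaction energy in electronic energy with zero-point energy between the separate, relaxed molecules of the two sides at ωB97M-V/def2-TZVP//B3LYP-D3(BJ)/def2-SVP in the gas phase. The climb to the saddle point comes out as a 53.3 kcal/mol barrier in electronic energy with zero-point energy above the reactant at its lowest located minimum at ωB97M-V/def2-TZVP//B3LYP-D3(BJ)/def2-SVP in the gas phase. The blind forecast of 37.0 kcal/mol for the barrier in electronic energy with zero-point energy above the reactant at its lowest located minimum at ωB97M-V/def2-TZVP//B3LYP-D3(BJ)/def2-SVP in the gas phase was 16.3 kcal/mol too low.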